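`c1coc(-c2c[cH:3][cH:7][cH:9][c:11]2[O:1][CH2:5][CH:2]=[CH2:6])n1`

The ether oxygen O1 sits on C11 of a benzene ring and carries an allyl group through its methylene carbon C5, while C2 and the terminal carbon C6 share the double bond of that group. C11 has two ring neighbours: C9, which bears a hydrogen, and a carbon that bears the oxazole ring. C9 is joined in turn to C7, and C7 to C3. The reaction as drawn is `c1coc(-c2c[cH:3][cH:7][cH:9][c:11]2[O:1][CH2:5][CH:2]=[CH2:6])n1>>C1=C(c2ncco2)[C:11](=[O:1])[C@@H:9]([CH2:6][CH:2]=[CH2:5])[CH:7]=[CH:3]1`. C9-C6 forms and O1-C5 breaks. In the drawn product, C11-O1 rises to a double bond and C5-C2 rises to a double bond, whereas C2-C6 drops to a single bond. The ring changes as well: C9-C11 and C9-C7 drop to single bonds and C7-C3 rises to a double bond. C9 now bears a hydrogen and the allyl group, attached through C6.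

The step drawn here, read from left to right, is a Claisen-type [3,3]-sigmatropic rearrangement of an allyl vinyl or allyl aryl ether, sulfide or amine.

The forecaster reasoned that a boat-shaped transition state would cost more than a chair-shaped one, so the barrier should stand above that of the chair. It reasoned that breaking up the benzene ring would make the step uphill, so the transition state should resemble the product and come late. It argued that O1-C5 would change before C9-C6 along the path, since a weak carbon-oxygen bond polarised toward oxygen should give way sooner. A single transition state and no intermediate were expected, so the path should run in one stage.

Now for the calculation. The setting, unless another is named: electronic energy, B3LYP-D3(BJ)/def2-SVP, the gas phase, with a barrier measured from the minimum at the reactant end of the path. The transition state computed for this step is a boat. In addition, the bond orders are of Wiberg's kind, in the IAO basis and the charges are IAO charges. The two bonds to watch are O1-C5 and C9-C6: the point at 25% of the stretch of the path in which the bonds change has an electronic energy at B3LYP-D3(BJ)/def2-SVP in the gas phase of 27.7 kcal/mol above the minimum at the reactant end of the path, with 2.59 Å for C9-C6 (bond order 0.08), 1.85 Å for O1-C5 (0.61).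

Where does the transition state lie? The transition state is reached at 56% of the stretch of the path in which the bonds change. The blind forecast that the transition state would be late does not hold: early or late is judged here by the bond orders: on average the two forming and breaking bonds have come 56% of their way at the transition state (early under 40%, late over 60%), which makes it central; the place on the way, in per cent of the stretch, is a second measure.

Do O1-C5 and C9-C6 change together or one after the other? O1-C5 has made half of its change by 35% of the stretch of the path in which the bonds change, and C9-C6 has made half of its change by 67% of that stretch. The blind forecast that O1-C5 would change before C9-C6 along the path holds: along the path O1-C5 changes before C9-C6.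

How high is the saddle point? The calculation puts it at a barrier of 43.3 kcal/mol at ωB97M-V/def2-TZVP//B3LYP-D3(BJ)/def2-SVP in the gas phase, in electronic energy, above the minimum at the reactant end of the path. Beside that figure stands a barrier of 35.7 kcal/mol at B3LYP-D3(BJ)/def2-SVP in the gas phase, in electronic energy, above the minimum at the reactant end of the path. The blind forecast of 36.0 kcal/mol for the barrier in electronic energy above the minimum at the reactant end of the path at B3LYP-D3(BJ)/def2-SVP in the gas phase turned out 0.3 kcal/mol too high, which counts as a hit.

Past the saddle point, the same two bonds, C9-C6 and O1-C5, come up once more: the point at 100% of the stretch of the path in which the bonds change has an electronic energy at B3LYP-D3(BJ)/def2-SVP in the gas phase of 22.2 kcal/mol above the minimum at the reactant end of the path, with 1.68 Å for C9-C6 (bond order 0.86), 2.60 Å for O1-C5 (0.02). From the point at 100% of that stretch the energy has 10.8 kcal/mol yet to fall to the minimum at the product end of the path. The step has a reaction energy of 11.4 kcal/mol at B3LYP-D3(BJ)/def2-SVP in the gas phase, in electronic energy, between the minima at the two ends of the path. The blind forecast that the path would run in one stage holds: the path runs in one stage.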